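`CC/[CH:7]=[C:9](/[CH+][CH:8]=[CH2:3])C(C)(C)C`

What sits on the reacting atoms? C7 carries an ethyl group and one hydrogen and is doubly bonded to C9. C9 carries a tert-butyl group and the formally cationic carbon, whose other neighbour is C8, and C8 is doubly bonded to the methylene end C3. The step as drawn is `CC/[CH:7]=[C:9](/[CH+][CH:8]=[CH2:3])C(C)(C)C>>CC[C@H:7]1[CH2:3][CH+:8]C=[C:9]1C(C)(C)C`. C3-C7 forms, C3-C8 drops to a single bond, C9-C7 drops to a single bond, and the bond from C9 to the formerly cationic carbon rises to a double bond. The product holds a five-membered ring, with its formal charge on C8. As drawn, from left to right, this step is a 4 pi electrocyclic ring closure of a pentadienyl cation.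

How high is the barrier of this step? And what exactly does any answer count: which kind of energy, and from which zero? Those terms have to be fixed before a number can mean anything: what follows is electronic energy at ωB97M-V/def2-TZVP on geometries from B3LYP-D3(BJ)/def2-SVP in the gas phase wherever nothing else is named, with each barrier counted from the reactant at its lowest located minimum. On that footing, the step has a barrier in electronic energy above the reactant at its lowest located minimum at ωB97M-V/def2-TZVP//B3LYP-D3(BJ)/def2-SVP in the gas phase that comes to 3.5 kcal/mol.

Is a bare electronic energy the right number to quote? The vibrational ground state has to be asked about next, and the calculation gives a barrier in electronic energy with zero-point energy above the reactant at its lowest located minimum at ωB97M-V/def2-TZVP//B3LYP-D3(BJ)/def2-SVP in the gas phase that comes to 3.1 kcal/mol. What of the thermal terms? The same saddle point shows a barrier in enthalpy above the reactant at its lowest located minimum at ωB97M-V/def2-TZVP//B3LYP-D3(BJ)/def2-SVP in the gas phase that comes to 2.3 kcal/mol. And a free energy? With every mode harmonic, the step has a barrier in free energy (harmonic, 1 atm) above the reactant at its lowest located minimum at ωB97M-V/def2-TZVP//B3LYP-D3(BJ)/def2-SVP in the gas phase that comes to 4.5 kcal/mol. The low modes can be handled another way, and that treatment brings a barrier in free energy (low modes after Grimme, 1 atm) above the reactant at its lowest located minimum at ωB97M-V/def2-TZVP//B3LYP-D3(BJ)/def2-SVP in the gas phase that comes to 4.1 kcal/mol.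

One choice remains to be checked. The standard state of a dissolved species is the reference concentration at which its free energy is quoted. With harmonic modes, that reference brings a barrier in free energy (harmonic, 1 M) above the reactant at its lowest located minimum at ωB97M-V/def2-TZVP//B3LYP-D3(BJ)/def2-SVP in the gas phase that comes to 4.5 kcal/mol. With the low modes treated apart, it brings a barrier in free energy (low modes after Grimme, 1 M) above the reactant at its lowest located minimum at ωB97M-V/def2-TZVP//B3LYP-D3(BJ)/def2-SVP in the gas phase that comes to 4.1 kcal/mol.

From where has all this been counted? Every number so far shares the zero named above. The minimum at the reactant end of the path is a starting point of its own, and from it the step shows a barrier in electronic energy above the minimum at the reactant end of the path at ωB97M-V/def2-TZVP//B3LYP-D3(BJ)/def2-SVP in the gas phase that comes to 1.4 kcal/mol.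

Where does the step lead? The path ends with a reaction energy of -31.1 kcal/mol in electronic energy between the minima at the two ends of the path at ωB97M-V/def2-TZVP//B3LYP-D3(BJ)/def2-SVP in the gas phase. The same path has a reaction energy of -27.0 kcal/mol in electronic energy between the minima at the two ends of the path at B3LYP-D3(BJ)/def2-SVP in the gas phase.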